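`C[C@H:1]1[CH:5]=[C:9](C=O)[CH2:7][C:6]1=[O:8]>>C/[CH:1]=[CH:5]/[C:9](C=O)=[CH2:7].[C-:6]#[O+:8]`

`C[C@@H:1]1[CH:5]=[C:9](CC#N)[CH2:7][C:6]1=[O:8]>>C/[CH:1]=[CH:5]/[C:9](CC#N)=[CH2:7].[C-:6]#[O+:8]`

Read from left to right, both reactions drawn here are of one class: each is a cheletropic loss of carbon monoxide from a cyclic ketone to a diene.

The two structures differ at one position: the formyl member carries a formyl group on C9, and the cyanomethyl member carries on that atom a cyanomethyl group, a methylene linked to a cyano group. Each reactant is a cyclic ketone with a five-membered ring of C1, C5, C9, C7 and C6. C6 is the carbonyl carbon, double-bonded to O8 and flanked by C1 and C7. C1 bears a methyl group, and C5 and C9 share the ring double bond. In both members two bonds break, C1-C6 and C7-C6, which opens the ring and releases C6 with O8. C6-O8 becomes the triple bond of carbon monoxide. C1-C5 rises to a double bond, C9-C7 rises to a double bond, and C5-C9 drops to a single bond. The group that varies stands on C9, which is an end of neither breaking bond. C9 is bonded directly to C7, an atom of the breaking bond C7-C6. The products of each member are carbon monoxide and an open-chain diene that keeps the varied group on C9, with C7 as a methylene end.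

Both members' barriers are counted from the reactant at its lowest located minimum; no structure is optimised anew in the solvent model: the geometries are the gas-phase ones; a gap is called only where it is larger than 1.0 kcal/mol; the numbers compared are electronic energies at B3LYP-D3(BJ)/def2-SVP.

In the gas phase, the formyl member has a barrier of 49.6 kcal/mol and the cyanomethyl member one of 52.1 kcal/mol: the formyl member has the lower one, by 2.5 kcal/mol.

The formyl member's barrier stands at 51.4 kcal/mol and the cyanomethyl member's at 54.5 kcal/mol in a conductor-like polarizable continuum model of acetonitrile: the formyl member has the lower one, by 3.1 kcal/mol.

From the gas phase to the conductor-like model of acetonitrile the formyl member's barrier moves by +1.8 kcal/mol and the cyanomethyl member's by +2.4 kcal/mol; with its sign, as the cyanomethyl member's barrier less the formyl member's, the gap reads +2.5 kcal/mol and then +3.1 kcal/mol: a move of 0.6 kcal/mol.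

Across 320 counted pairs of 264 reactions in this class, the sizes of the moves have these medians: 2.0 kcal/mol for a barrier, 0.3 kcal/mol for a gap; for eight of ten gaps the move is 0.6 kcal/mol or less; where the gap is called in the gas phase, in 131 pairs, the order holds in the conductor-like model of acetonitrile in 116, turns in none and is too close to call in 15; this pair is one of those counted.

Where a further pair of the class comes in, the estimate of the gap in the conductor-like model of acetonitrile is the gap in the gas phase, to within 0.6 kcal/mol in eight cases of ten; a barrier by itself moves by 2.0 kcal/mol in the median, at least twice as far as a gap (0.3 kcal/mol); how true the continuum model is lies outside these numbers.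

This pair's gap moves by 0.6 kcal/mol, within the 0.6 kcal/mol that eight of ten keep; and the order stands: the lower barrier is the formyl member's in the gas phase and in the conductor-like model of acetonitrile.

How often such an estimate holds was counted on some computed cases of the class; for further cases it may hold less often.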